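You asked how much this ring pays to leave its chair, so begin with the drawing: `c1(c(-c2cc(cc(c2)C)C)c(c2cc(c(Cl)cc2n1)[N+](=O)[O-])OC[CH2:3][C@H:9]1[NH:2][C@H:8]([CH2:4][CH2:1][CH2:5]1)[CH3:7])O`. Start at the dimethylphenyl ring and cross to the quinoline, which carries a hydroxyl group, a chlorine and a nitro group. Leave the quinoline through its ether oxygen and follow the methylene chain, ending in C3, to C9. C9 belongs to the saturated ring C9-C5-C1-C4-C8-N2, and that ring is the moving part. N2 carries H2, and C8 carries the methyl group C7. No bond forms or breaks: this is a piperidine ring moving out of its chair. The ring begins as a chair and finishes as a twist-boat. Structures and energies rest on OrbMol v2, a neural network potential. In the chair, C3 on C9 is equatorial, C7 on C8 is equatorial and H2 on N2 is equatorial.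

The forecaster began from this comfortable chair, with the lone pair on N2 axial, and judged that leaving it meant crossing a half-chair-like crest where several ring torsions approached eclipsing at once. The parent carbocycle served as the yardstick. Nitrogen was thought to soften the torsions around N2 by carrying fewer eclipsing partners, while the flanking substituents added gauche and eclipsing strain that roughly cancelled the saving. On a suitable twist form, the forecaster reasoned, the cis pair could both sit roughly pseudo-equatorial without a severe flagpole clash, and the chain through C3 could rotate away from contacts. The quinoline unit looked like a distant spectator, and a weak contact from H2 to the ether oxygen seemed available in both forms, so it was taken to cancel. The forecast therefore put the barrier near the parent value and the twist-boat a little above the parent twist form.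

Gas-phase electronic energy is meant, counted from the starting minimum, unless noted. The chair faces an 11.6 kcal/mol barrier in electronic energy. The barrier belongs to one starting conformer. For the barrier in electronic energy the forecast stood at 10.5 kcal/mol, 1.1 kcal/mol too low. Thermal terms give 11.5 kcal/mol as the free energy of activation at 298 K (low modes after Grimme). The end lies 5.3 kcal/mol above the start in electronic energy. For end minus start in electronic energy the guess stood at 5.8 kcal/mol, 0.5 kcal/mol too high. In free energy at 298 K, end minus start is 5.5 kcal/mol. The ring's puckering amplitude moves from 0.57 Å through 0.58 Å at the saddle to 0.77 Å. The total of the bond angles around N2 goes from about 330° in the chair to 328° at the saddle point and to about 335° in the twist-boat. The potential imitates ωB97M-V/def2-TZVPD. The twist-boat faces a return barrier of 6.3 kcal/mol in electronic energy. This is the first leg of a ring inversion; the way on to the other chair was not computed.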